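`[H]/N=C(\C[CH:9]=O)[C:1](O)=[O:8]`

Both reactants carry the same chain: an imine carbon with a methylene group that holds the aldehyde carbon C9, and on the other side of the imine carbon the carbonyl carbon C1 with its oxygen O8. The hydroxy member is `[H]/N=C(\C[CH:9]=O)[C:1](O)=[O:8]`, the amino member is `[H]/N=C(\C[CH:9]=O)[C:1](N)=[O:8]`. The one change is the group on C1: a hydroxy group in one, an amino group in the other. That group sits directly on an atom that takes up a new bond.

Set the product beside the reactant, `[H]/N=C(\C[CH:9]=O)[C:1](O)=[O:8]>>[H]/N=C1\C[C:9](=O)[O:8][CH:1]1O`. The aldehyde hydrogen H9 is bonded to C9 in the reactant and to C1 in the product. C1-H9 forms, C9-H9 breaks, and C9-O8 forms, which closes a five-membered lactone ring. The drawn double bond C1-O8 drops to a single bond. The four reacting atoms C1, H9, C9 and O8 make a ring of four at the saddle point.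

What does the swap on C1 do to the barrier? How far has each bond come in each member? Where does each step come out in energy?

For the energies, the level is B3LYP-D3/TZVP in the gas phase and the energies are given in electronic energy, unless something else is named; a barrier is counted from the reactant as the data set optimised it on its own. The energies are the RGD1 data set's own, at B3LYP-D3/TZVP; the set assigned each saddle point to its reaction with a trained classifier and reports no path followed from any of them at a DFT level; bond orders and charges are ours, at B3LYP-D3(BJ)/def2-SVP on the data set's geometries. On the barrier the calculation gives this much: the barrier in electronic energy at B3LYP-D3/TZVP in the gas phase (above the reactant as the data set optimised it on its own) of the hydroxy member and that of the amino member lie 0.6 kcal/mol apart, which counts as about the same.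

Now the two saddle points, with one note on terms: bond orders are Wiberg bond orders in the IAO basis, at B3LYP-D3(BJ)/def2-SVP on the data set's geometries. The varied group stands on C1. The bond to ask about at once is C1-H9, and here C1-H9 at the transition state of the amino member, 1.57 Å, is longer than that bond at the transition state of the hydroxy member, 1.37 Å. In terms of bond order, the share of its change in bond order that C1-H9 has made at the transition state of the amino member, 37%, is smaller than that at the transition state of the hydroxy member, 51%.

O8 is the other reacting atom attached to C1. For its new bond to C9 the calculation finds that C9-O8 at the transition state of the hydroxy member, 1.92 Å, is longer than that bond at the transition state of the amino member, 1.67 Å. Its bond order tells that the share of its change in bond order that C9-O8 has made at the transition state of the hydroxy member, 36%, is smaller than that at the transition state of the amino member, 50%.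

The bond that breaks, C9-H9, lies one atom further from the varied group. According to the calculation, C9-H9 at the transition state of the amino member, 1.55 Å, and that bond at the transition state of the hydroxy member, 1.55 Å, are about the same. As for its share of change, C9-H9 stands at 66% of its change in bond order at the transition state of the hydroxy member, and C9-H9 stands at 61% of its change in bond order at the transition state of the amino member. Within the hydroxy member the calculation finds that C9-H9 is further along than C9-O8 at the transition state of the hydroxy member. Judged as a whole, the transition state is central in both members.

What remains is the energy of the lactone against the open chain, where the calculation gives that the reaction energy in electronic energy at B3LYP-D3/TZVP in the gas phase (between the molecules of the two sides, each as the data set optimised it on its own) for the amino member, 1.5 kcal/mol, is higher than that for the hydroxy member, -2.0 kcal/mol.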